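The alkyne `[CH:1]#[C:8]Cc1ccc(OC)cc1` has a hydrogen on C1 and a methylene group on C8, and the methylene carries the aryl ring with its para methoxy group. The other partner, `[CH:7]#[N+:6][S-:5]`, has carbon C7 at one end and sulfur S5 at the other, with N6 between them. Drawn whole, the reaction is `[CH:7]#[N+:6][S-:5].COc1ccc(C[C:8]#[CH:1])cc1>>COc1ccc(C[c:8]2[s:5][n:6][cH:7][cH:1]2)cc1`. The new bonds are C7-C1 and S5-C8. The product, `COc1ccc(Cc2ccns2)cc1`, holds a five-membered ring.

The second member starts from `[CH:1]#[C:8]Cc1ccc(C)cc1`, and the para group of its ring is methyl in place of methoxy. That group sits on no atom that gains a bond, and on no neighbour of one: the ring and the methylene stand between it and C8.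

From the structures one would expect the methylene to break any conjugation between the ring and the triple bond. The forecaster reasoned that the para group would reach the alkyne only through weak inductive and field effects. The forecaster expected C1 and C8 to be almost identical in electronic character in the two members. The frontier orbital interaction with the other partner should be nearly unchanged. The forecaster concluded that the two barriers would be essentially the same, with any difference marginally favouring the 4-methoxyphenyl member.

Unless something else is named, an energy here is an electronic energy at ωB97M-V/def2-TZVP on geometries from B3LYP-D3(BJ)/def2-SVP in the gas phase and a barrier is counted from the complex of the two partners. As to the two barriers themselves, the blind forecast that the two barriers would come out about the same does not hold: the barrier in electronic energy above the complex of the two partners at ωB97M-V/def2-TZVP//B3LYP-D3(BJ)/def2-SVP in the gas phase for the 4-methoxyphenyl member, 19.4 kcal/mol, is higher than that for the 4-methylphenyl member, 15.2 kcal/mol. The blind forecast of 0.3 kcal/mol for the gap between the two barriers in electronic energy above the complex of the two partners at ωB97M-V/def2-TZVP//B3LYP-D3(BJ)/def2-SVP in the gas phase came out 3.9 kcal/mol too small. In the calculation, the barrier in electronic energy above the complex of the two partners at ωB97M-V/def2-TZVP//B3LYP-D3(BJ)/def2-SVP in the gas phase of the 4-methoxyphenyl member lies 4.2 kcal/mol above that of the 4-methylphenyl member.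

The next thing to ask is how each forming bond stands at the transition state. S5-C8 ends on C8, the carbon that bears the methylene and the ring, and C7-C1 ends on the carbon that bears the hydrogen. The bond orders are of Wiberg's kind, in the IAO basis and the charges are IAO charges, at B3LYP-D3(BJ)/def2-SVP. The transition state is early in both members. The two members are about the same in the mean share of their change in bond order that the two forming bonds have made, the charge on C7, the charge on C1, the charge on C8 and the synchronicity, all at the transition state. For sulfur, the calculation places -0.02 e on S5 at the transition state of the 4-methylphenyl member and 0.00 e on S5 at the transition state of the 4-methoxyphenyl member.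

As for where the step ends, the reaction energy in electronic energy between the minima at the two ends of the path at ωB97M-V/def2-TZVP//B3LYP-D3(BJ)/def2-SVP in the gas phase for the 4-methylphenyl member, -85.6 kcal/mol, is lower than that for the 4-methoxyphenyl member, -80.7 kcal/mol. The method that supplied the geometries gives a barrier for the 4-methylphenyl member of 11.9 kcal/mol in electronic energy above the complex of the two partners at B3LYP-D3(BJ)/def2-SVP in the gas phase. From the same method comes a barrier for the 4-methoxyphenyl member of 16.2 kcal/mol in electronic energy above the complex of the two partners at B3LYP-D3(BJ)/def2-SVP in the gas phase.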